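One bond to make, one to break: in `c1coc([C@H:8]([C:1]#[CH:7])[O:5][CH:2]=[CH2:3])n1>>c1coc([CH:8]=[C:1]=[CH:7][CH2:3][CH:2]=[O:5])n1`, C3-C7 forms and O5-C8 breaks. As drawn, from left to right, this step is a propargyl Claisen-type [3,3]-sigmatropic rearrangement to an allene.

Now, what are you looking at in the reactant, `[CH:7]#[C:1][C@H:8]([O:5][CH:2]=[CH2:3])c1ncco1`? It is an ether, and its oxygen, O5, links C8 to C2. What does C8 carry? Four things: one hydrogen, O5, the alkyne carbon C1, and the carbon of an oxazole ring that lies between that ring's oxygen and nitrogen. The oxazole is a five-membered ring, and none of its bonds stands among those that change. C8 is also the one stereocentre as drawn. The alkyne is terminal: C1 is triple-bonded to C7, and C7 bears one hydrogen. On the other side of O5 you find a vinyl group: C2 bears one hydrogen and is double-bonded to C3, and C3 is a methylene end with two hydrogens.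

Where are the two atoms of the new bond? Read the chain C3, C2, O5, C8, C1, C7, and you see that C3 and C7 are its two ends. At the saddle point these six reacting atoms form a ring.

What about the other bonds? Four of them change order. C2-O5 rises to a double bond, C8-C1 rises to a double bond, C3-C2 drops to a single bond, and C1-C7 goes from triple to double.

And what is new in the product, `[O:5]=[CH:2][CH2:3][CH:7]=[C:1]=[CH:8]c1ncco1`? You now have an allene with C1 at its centre and an aldehyde with O5 as its oxygen on C2. C8 bears the oxazole ring and one hydrogen, while C7 bears one hydrogen and the methylene carbon C3, which links it to C2.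

Barriers from the reactant at its lowest located minimum, in electronic energy, in the gas phase, on geometries optimised at B3LYP-D3(BJ)/def2-SVP.

31.9 kcal/mol at M06-2X/def2-TZVP, 30.9 kcal/mol at ωB97M-V/def2-TZVP: this step's barrier moves by -1.0 kcal/mol between the two.

Among the 112 steps of its class computed alike the median move is -1.2 kcal/mol; between -1.8 kcal/mol and -0.9 kcal/mol lie eight of ten: this step lies inside that span.

The barrier at M06-2X/def2-TZVP with the class's median added came within 0.6 kcal/mol of the barrier at ωB97M-V/def2-TZVP in eight of ten or more of these steps: allow for as much on a next step of the class.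

Held against this step: the sum, 30.7 kcal/mol, lies 0.2 kcal/mol from the barrier at ωB97M-V/def2-TZVP, 30.9 kcal/mol: inside the allowance.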